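Notes to self on the ring closure of `[H]/[N:7]=[C:8](/C)[CH:1]=[C:9]=C`. The ring in which the bonds change has four atoms at the saddle point: N7, C8, C1 and C9. With labels the step is `[H]/[N:7]=[C:8](/C)[CH:1]=[C:9]=C>>C=[C:9]1[NH:7][C:8](C)=[CH:1]1`.

Reading the reactant as drawn: N7 carries a hydrogen and is doubly bonded to C8. C8 bears a methyl group and is singly bonded to C1. C1 is doubly bonded to C9, and C9 is doubly bonded to a terminal methylene carbon that has no label. In the product `C=[C:9]1[NH:7][C:8](C)=[CH:1]1` the chain has closed up. N7-C9 is the new bond. C1-C9 drops to a single bond. C8-C1 rises to a double bond. C8-N7 drops to a single bond. The double bond from C9 to the methylene carbon stays outside the ring, and N7 keeps its hydrogen. No bond is drawn as broken outright.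

The saddle point and the minima on both sides were optimised at B3LYP-D3(BJ)/def2-SVP; every other level named below is a single point on those structures. Convention for these notes: energies are given in electronic energy at B3LYP-D3(BJ)/def2-SVP in the gas phase, unless something else is named, and a barrier is counted from the minimum at the reactant end of the path.

Questions for myself. What happens to the barrier of this step when the dispersion term is left off? What does each of the two levels with the other basis set do to it? How high is the barrier at each of them?

Shifts before absolute values, starting with the same level minus its dispersion term: going from B3LYP-D3(BJ)/def2-SVP to B3LYP/def2-SVP//B3LYP-D3(BJ)/def2-SVP, in electronic energy in the gas phase, moves the barrier, counted from the minimum at the reactant end of the path, by 0.2 kcal/mol, which counts as about the same. Next level on the list: going from B3LYP-D3(BJ)/def2-SVP to M06-2X/def2-TZVP//B3LYP-D3(BJ)/def2-SVP, in electronic energy in the gas phase, raises the barrier, counted from the minimum at the reactant end of the path, by 1.7 kcal/mol. And for the remaining one, going from B3LYP-D3(BJ)/def2-SVP to ωB97M-V/def2-TZVP//B3LYP-D3(BJ)/def2-SVP, in electronic energy in the gas phase, moves the barrier, counted from the minimum at the reactant end of the path, by 0.3 kcal/mol, which counts as about the same.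

Now the barriers themselves, in one line to copy when needed: keeping the structures of the saddle point and of the minima on both sides as B3LYP-D3(BJ)/def2-SVP gave them, the barrier in electronic energy above the minimum at the reactant end of the path in the gas phase is 46.6 kcal/mol at B3LYP-D3(BJ)/def2-SVP, 46.8 kcal/mol at B3LYP/def2-SVP, 48.2 kcal/mol at M06-2X/def2-TZVP and 46.9 kcal/mol at ωB97M-V/def2-TZVP.

Reaction energies get their own paragraph, same order of levels. For the optimisation level the calculation finds a reaction energy in electronic energy between the minima at the two ends of the path at B3LYP-D3(BJ)/def2-SVP in the gas phase that comes to 5.2 kcal/mol. The single point that leaves off the dispersion term comes out with a reaction energy in electronic energy between the minima at the two ends of the path at B3LYP/def2-SVP//B3LYP-D3(BJ)/def2-SVP in the gas phase that comes to 4.8 kcal/mol. Then comes a reaction energy in electronic energy between the minima at the two ends of the path at M06-2X/def2-TZVP//B3LYP-D3(BJ)/def2-SVP in the gas phase that comes to 5.0 kcal/mol. The list closes with a reaction energy in electronic energy between the minima at the two ends of the path at ωB97M-V/def2-TZVP//B3LYP-D3(BJ)/def2-SVP in the gas phase that comes to 4.7 kcal/mol.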